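In `O=[c:5]1[o:9][c:1](-c2ccc(-c3ccc(Cl)cc3)s2)[n:8][s:3]1>>O=[C:5]=[O:9].Clc1ccc(-c2ccc([C:1]#[N+:8][S-:3])s2)cc1`, C1 carries a thiophene ring, joined through a carbon next to the thiophene sulfur. The other carbon next to that sulfur bears a phenyl ring with chlorine at its para position. N8 and S3 have only their ring neighbours. C5 carries a carbonyl oxygen, the one oxygen in the drawing without a label.

The step drawn here, read from left to right, is a loss of carbon dioxide from a 1,3,4-oxathiazol-2-one to a nitrile sulfide.

What is the molecule on the left? Its central ring has five members. C5 is bonded to O9 and S3, and C1 is bonded to O9 and N8, with N8 bonded to S3 to complete the ring. The molecule is neutral and has no formal charges.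

What stands on the right? There are two molecules. One is carbon dioxide, with C5 at its centre, O9 on one side and the carbonyl oxygen on the other. The second is the nitrile sulfide, an open chain that runs from the thiophene-bearing C1 through N8 to S3. It is drawn with a formal positive charge on N8 and a formal negative charge on S3.

Which bonds are gone? Two bonds break, C1-O9 and S3-C5, and the ring opens at both places.

Which bonds are new? The right side joins no pair of atoms that was unjoined on the left. C5-O9 rises to a double bond. C1-N8, drawn double in the ring, is drawn triple in the nitrile sulfide.

The comparison is of electronic energies in the gas phase; each reaction energy is taken between the separate, relaxed molecules of the two sides; both levels are run on one set of geometries, from B3LYP-D3(BJ)/def2-SVP.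

For this step the calculation gives a reaction energy of 13.3 kcal/mol at B3LYP-D3(BJ)/def2-SVP and of 11.0 kcal/mol at B3LYP-D3(BJ)/def2-TZVP; the shift is -2.3 kcal/mol.

Within the class, over 261 counted steps, the median shift is -2.9 kcal/mol and eight of ten fall between -3.2 kcal/mol and -2.2 kcal/mol; this step, one of those counted, lies inside that span.

With a further step of this class in hand, the estimate of the reaction energy at B3LYP-D3(BJ)/def2-TZVP is the value at B3LYP-D3(BJ)/def2-SVP less 2.9 kcal/mol, give or take 0.7 kcal/mol, that span's farthest reach from its median; that margin is on the change of level alone.

On this step: 13.3 kcal/mol less 2.9 kcal/mol gives 10.4 kcal/mol, where B3LYP-D3(BJ)/def2-TZVP gives 11.0 kcal/mol, 0.6 kcal/mol away, inside the margin. With the geometries unchanged, a better level, ωB97M-V/def2-TZVP, gives this step a reaction energy of +22.3 kcal/mol.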